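I begin with the groups beside the moving bond. The opening drawing is `c1c[o:6][c:1]([C:3](=[O:5])[NH:8][c:2]2c(c(c(N3C(=O)c4c(C3=O)cccc4F)c(c2)F)F)F)[c:7]1C`, molecule A. At C3 I find the carbonyl oxygen O5 and a furan ring, joined through C1. That ring carbon holds the ring oxygen O6, and its neighbour C7 carries a methyl group. At N8 I find a hydrogen, H8, and an aryl ring, joined through C2. That ring bears fluorines, and opposite C2 it bears the nitrogen of a fused imide.

The second drawing is `Oc1cc2c(n(C)[c:13](c2)[C:12]([N:14]([CH3:15])[c:9]2cc(Cl)cc[cH:10]2)=[O:11])cc1`, molecule B. At C12 I find the carbonyl oxygen O11 and an indole, joined through C13. Beside C13 sits the indole nitrogen, with its methyl group. At N14 I find a methyl carbon, C15, and a phenyl ring, joined through C9. That ring carries a chlorine, and C10 is a ring carbon beside C9.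

Now I lay the pair side by side. Each has a carbonyl carbon bonded to an aromatic ring carbon and to a nitrogen that bears an aryl ring. In each the step is a turn about the carbon-nitrogen bond in an N-aryl amide. Here is the difference at the moving part: N8 holds a hydrogen where N14 holds a methyl group. The ring atom beside the carbonyl branch differs too, an oxygen in the furan and a nitrogen in the indole. These molecules differ in more than the groups next to the axis. The imide sits far out on the aryl ring of molecule A, and a hydroxyl group sits on the benzene ring of the indole. Behind both energies and geometries stands OrbMol v2, a neural network potential. I take molecule A first. The measure is gas-phase electronic energy, from the starting form. The climb gives a barrier of 16.1 kcal/mol for molecule A. Each barrier comes from one starting conformer only. The step of molecule A ends 6.8 kcal/mol above its start. That leaves 9.3 kcal/mol for the reverse step of molecule A.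

I follow the atoms on nitrogen. At the outset C2 of molecule A stands on the side of O5, and at the finish H8 does. At the top C2 and H8 of molecule A straddle the carbonyl plane and lean toward O5. The dihedral angle O5-C3-N8-H8 of molecule A moves from about 180° through 72° at the top to about 15°, and the dihedral angle O5-C3-N8-C2 of molecule A moves from about 0° through -66° at the top to about -155°. Now the bond itself. At the top C3-N8 of molecule A comes to 1.44 Å; it is 1.38 Å at the outset and 1.38 Å at the finish. The sum of the three bond angles at N8 of molecule A goes from 360° at the outset to about 345° at the top and to 359° at the finish. Then I track the amide hydrogen against the furan. At the top the distance H8···O6 of molecule A comes to 3.3 Å; it is 2.2 Å at the outset and 3.8 Å at the finish. The departure from flat about C1-C3 of molecule A reads about 0° at the top, against about 5° at the outset and about 30° at the finish. I pause on the method. OrbMol v2 was trained to match ωB97M-V/def2-TZVPD.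

Now molecule B, with the same questions. Its profile holds a saddle point 10.3 kcal/mol above the start for molecule B. The end of molecule B lies 3.5 kcal/mol above the start. I also note 6.8 kcal/mol for the reverse step of molecule B. At the outset C15 of molecule B stands on the side of O11, and at the finish C9 does. At the top both groups on N14 of molecule B lean toward O11, one on each face of the carbonyl plane. The torsion O11-C12-N14-C15 of molecule B goes from about 5° at the outset to 71° at the top and to about 150° at the finish, and the torsion O11-C12-N14-C9 of molecule B is about -160° at the outset, -70° at the top and about -10° at the finish. At the outset C12-N14 of molecule B is 1.37 Å, at the top 1.45 Å, at the finish 1.38 Å. The sum of the three bond angles at N14 of molecule B goes from 358° at the outset to about 345° at the top and to 358° at the finish. The group joined through C12-C13 of molecule B turns as well. N14-C9 of molecule B turns as well on the way. The tilt about N14-C9, counted from flat, of molecule B moves from about 65° through about 10° at the top to about 25°. I add one caution about the search. A single transition state was computed per molecule, and more may exist. Which of the pair climbs higher? The barrier of molecule A is 5.8 kcal/mol higher than that of molecule B.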